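Two bonds have to break in `O=[C:8]1[CH2:9][C:7](c2ccncc2)=[C:1](Cl)[CH2:3][O:2]1>>O=[C:8]=[O:2].Cl[C:1]([C:7](c1ccncc1)=[CH2:9])=[CH2:3]`: C9-C8 and C3-O2. No bond has to be made between atoms that start out unbonded. The remaining changes are changes of order: C9-C7 rises to a double bond, C1-C3 rises to a double bond, O2-C8 rises to a double bond, and C7-C1 drops to a single bond. The reactant is a six-membered ring of C8, C9, C7, C1, C3 and O2. C8 carries the carbonyl oxygen, C7 carries the pyridine ring and C1 carries the chlorine. Once C9-C8 and C3-O2 are broken, C8 and O2 leave with the carbonyl oxygen as carbon dioxide. The four carbons C9, C7, C1 and C3 stay behind as an open chain with a methylene group at each end, and the pyridine ring and the chlorine remain on their carbons.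

As drawn, from left to right, this step is a retro-hetero-Diels-Alder loss of carbon dioxide from a 3,6-dihydro-2-pyranone to a diene.

The saddle point and the minima on both sides were optimised at B3LYP-D3(BJ)/def2-SVP, and every other level here is a single point on those geometries. How high is the barrier at the level of the geometry? What does going to each of the other levels do to that barrier? What energy separates the two sides of the equation at each level?

The level is B3LYP-D3(BJ)/def2-SVP in the gas phase and the energies are given in electronic energy, unless something else is named; a barrier is counted from the reactant at its lowest located minimum.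

The shifts come level by level, beginning with the two single points that share a name and differ in basis set. Going from B3LYP-D3(BJ)/def2-SVP to M06-2X/6-31G(d)//B3LYP-D3(BJ)/def2-SVP, in electronic energy in the gas phase, raises the barrier, counted from the reactant at its lowest located minimum, by 9.0 kcal/mol. Next, going from B3LYP-D3(BJ)/def2-SVP to M06-2X/def2-TZVP//B3LYP-D3(BJ)/def2-SVP, in electronic energy in the gas phase, raises the barrier, counted from the reactant at its lowest located minimum, by 7.2 kcal/mol. The remaining single point brings in another name, and going from B3LYP-D3(BJ)/def2-SVP to PBE0-D3(BJ)/def2-TZVP//B3LYP-D3(BJ)/def2-SVP, in electronic energy in the gas phase, raises the barrier, counted from the reactant at its lowest located minimum, by 2.8 kcal/mol.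

The barriers themselves come in the same order. With the saddle point and the minima on both sides kept as optimised at B3LYP-D3(BJ)/def2-SVP, the barrier in electronic energy above the reactant at its lowest located minimum in the gas phase comes to 43.5 kcal/mol at B3LYP-D3(BJ)/def2-SVP, 52.5 kcal/mol at M06-2X/6-31G(d), 50.7 kcal/mol at M06-2X/def2-TZVP and 46.3 kcal/mol at PBE0-D3(BJ)/def2-TZVP.

The last question concerns the ring on the left of the equation and the two separate molecules on the right, carbon dioxide and the diene `C=C(Cl)C(=C)c1ccncc1`. The step carries a 2.9 kcal/mol reaction energy in electronic energy between the separate, relaxed molecules of the two sides at B3LYP-D3(BJ)/def2-SVP in the gas phase. Then comes a 7.0 kcal/mol reaction energy in electronic energy between the separate, relaxed molecules of the two sides at M06-2X/6-31G(d)//B3LYP-D3(BJ)/def2-SVP in the gas phase. The next entry is a 1.1 kcal/mol reaction energy in electronic energy between the separate, relaxed molecules of the two sides at M06-2X/def2-TZVP//B3LYP-D3(BJ)/def2-SVP in the gas phase. The series ends with a 4.6 kcal/mol reaction energy in electronic energy between the separate, relaxed molecules of the two sides at PBE0-D3(BJ)/def2-TZVP//B3LYP-D3(BJ)/def2-SVP in the gas phase.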